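`c1([nH]c([n:6][c:1]2c1c([n:5][n:2]2-[c:3]1[c:9]([Cl:4])ccc(F)[cH:7]1)SC)C)=O`

On one side of the moving part stands a pyrazole ring fused along one edge to a six-membered ring with a carbonyl group and a methyl group, and a methylthio group sits on the pyrazole carbon bonded to N5; on the other side stands a benzene ring with chlorine and fluorine: `c1([nH]c([n:6][c:1]2c1c([n:5][n:2]2-[c:3]1[c:9]([Cl:4])ccc(F)[cH:7]1)SC)C)=O`. The moving part is N2-C3, the bond that joins the pyrazole nitrogen to the benzene ring. Of the four atoms beside the axis, C1 belongs to a fused ring, N5 is bare, C9 bears a chlorine and C7 bears a hydrogen. The step is a rotation around the bond between two aromatic rings, through the flat form. Going through the plane brings C1 past C7 and N5 past C9. The geometries and energies were obtained with a neural network potential, OrbMol v2.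

The forecaster began on the bicycle side and found that neither atom flanking N2 carried a substituent, with N5 offering only an in-plane lone pair and C1 a ring-fusion carbon whose neighbour N6 also held a lone pair. The fused rings therefore presented no hydrogen or bulky group to the aryl ring, and the forecaster reasoned that the outward splay of the exocyclic angles of the five-membered ring eased contact further. On the aryl side, C7 carried only H7 while C9 carried chlorine, and the remote fluorine was judged to have little steric effect and only a slight polarising pull on H7. In the flat form under study, H7 was pictured leaning towards the lone pair on N6, a mildly favourable contact, while Cl4 was pressed against the lone pair on N5 in what the forecaster took to be the main penalty. Angle splay and bond bending were thought to relieve part of that penalty and regained conjugation across N2-C3 to offset some of the rest, and this flat form was judged the easier of the two, as the alternative pushed chlorine towards the fused side and N6. The forecaster therefore pictured a twisted minimum, with the ortho chlorine driving the rings somewhat past halfway towards perpendicular while conjugation and the hydrogen contact held them back. The barrier through this plane was judged modest.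

Barriers count from the starting minimum, in gas-phase electronic energy. The rotation passes over a saddle point 5.9 kcal/mol above the start. The path began from one initial conformer. On the barrier the forecaster offered 3.5 kcal/mol, which is 2.4 kcal/mol too low. The end lies at 0.0 kcal/mol against the start, which counts as level. At the transition state the angle between the two ring planes comes to 0°; it is about 60° in the first minimum and about 60° in the second minimum. The forecast of 55° for the twist at the start was about 5° too narrow. The contacts the forecaster weighed can now be read in turn. Where C1 passes C7, the nearest approach is N6···H7 at 2.10 Å. At the transition state, where N5 meets C9, N5···Cl4 is down to 2.85 Å. At the transition state the torsion angle C1-N2-C3-C9 comes to 180°. N2-C3 keeps the value 1.42 Å from start to end. The potential was fitted to ωB97M-V/def2-TZVPD. In the first minimum the angle N5-N2-C3 is 121°, at the transition state 120°, in the second minimum 121°. A second flat form, C1 beside C9, was left out.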